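`O=S(=O)(c1ccccc1)[N:1]=[N+:4]=[N-:7].C/[CH:2]=[CH:5]\CC#N>>C[C@@H:2]1[N:7]=[N:4][N:1](S(=O)(=O)c2ccccc2)[C@@H:5]1CC#N`

`O=S(=O)(c1ccccc1)[N:1]=[N+:4]=[N-:7].C/[CH:2]=[CH:5]\[N+](=O)[O-]>>C[C@H:2]1[N:7]=[N:4][N:1](S(=O)(=O)c2ccccc2)[C@H:5]1[N+](=O)[O-]`

One class holds both reactions shown: taken from left to right as drawn, either one is a 1,3-dipolar cycloaddition of an azide to an alkene.

The single change between the two reactions is the group on C5: a cyanomethyl group in the cyanomethyl member, a nitro group in the nitro member. On the left-hand side of each reaction stand two molecules. One is benzenesulfonyl azide in both members, a chain of three nitrogen atoms, N1, N4 and N7, with N1 bonded to the sulfur atom of the sulfonyl group, a formal positive charge on N4 and a formal negative charge on N7. The other is an alkene with the double bond C5-C2, where C2 bears a methyl group and C5 bears the group that varies. On the right-hand side of each reaction stands one molecule, with a ring of five atoms: N1, N4, N7, C2 and C5. Two bonds are new there, N1-C5 and N7-C2. C5-C2 drops to a single bond, N1-N4 drops to a single bond, and the formal charges on N4 and N7 are gone. In the nitro member the nitrogen atom of the group is bonded directly to C5, an atom whose bonds change, on the left-hand side and on the right-hand side alike. In the cyanomethyl member a methylene carbon is bonded to C5 on each side, and the cyano group is bonded to that methylene carbon, one atom away from C5.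

At neither level is a structure relaxed again: reactants and products stand as optimised at B3LYP-D3(BJ)/def2-SVP; the reaction energies compared are electronic ones, for the gas phase; two reaction energies within 1.0 kcal/mol of each other are too close to call; otherwise the more negative one is named as the lower; both reaction energies are defined alike: the difference between the separate, relaxed molecules of the two sides, with the left-hand side subtracted. Taken at B3LYP/def2-SVP, the reaction energy is -17.1 kcal/mol in the cyanomethyl member's case and -20.0 kcal/mol in the nitro member's; the nitro member's reaction energy is the lower of the two, by 2.9 kcal/mol. At B3LYP-D3(BJ)/def2-SVP the reaction energy of the cyanomethyl member is -30.4 kcal/mol and that of the nitro member -29.4 kcal/mol, 1.0 kcal/mol from each other: no lower member is named. On paper, the nitro member's reaction forwards and the cyanomethyl member's backwards add up to an exchange, whose energy is the nitro member's reaction energy less the cyanomethyl member's. The cyanomethyl member's reaction energy shifts by -13.3 kcal/mol between B3LYP/def2-SVP and B3LYP-D3(BJ)/def2-SVP; the nitro member's shifts by -9.4 kcal/mol; the difference between the two changes by 3.9 kcal/mol, from -2.9 kcal/mol to +1.0 kcal/mol. For 490 pairs from 505 reactions of the class, the median sizes are 7.2 kcal/mol for the shift of a reaction energy and 0.7 kcal/mol for the change of a difference; in eight pairs out of ten the change stays at 1.2 kcal/mol or less; 353 pairs can be ranked at B3LYP/def2-SVP, and at B3LYP-D3(BJ)/def2-SVP the ranking is unchanged in 310, reversed in none and lost, as too close, in 43; this pair is part of that count. Given a further pair from this class, the difference at B3LYP-D3(BJ)/def2-SVP can be put equal to the one at B3LYP/def2-SVP, a rule that is off by 1.2 kcal/mol or less eight times out of ten; the ranking is kept in 310 of 353 ranked pairs; one reaction energy alone shifts by 7.2 kcal/mol in the median, at least double the 0.7 kcal/mol of a difference; the counts compare one setting with the other and give no verdict on either level. This pair's own difference changes by 3.9 kcal/mol between the two settings, outside the rule's 1.2 kcal/mol; and a ranking is possible at B3LYP/def2-SVP (the nitro member lower) but not at B3LYP-D3(BJ)/def2-SVP.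

How often such an estimate holds was counted on some computed cases of the class; for further cases it may hold less often.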